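At the reactant end of the path stand two partners, the thiocarbonyl compound `FC(F)(F)C1(C(F)(F)F)CC(=S)C1` and the peracid `O=C(OO)C1CC1`. With labels on the reacting atoms, the step is drawn as `FC(F)(F)C1(C(F)(F)F)C[C:1](=[S:3])C1.C1CC1[C:5](=[O:6])[O:7][OH:2]>>FC(F)(F)C1(C(F)(F)F)C[C:1](=[S:3]=[O:2])C1.C1CC1[C:5]([OH:6])=[O:7]`. The step drawn here, read from left to right, is an oxidation of a thiocarbonyl compound at sulfur to a sulfine (a thiocarbonyl oxide) by a peracid.

In the thiocarbonyl compound, C1 is joined to S3 by a double bond. C1 is a member of a four-membered carbon ring, whose other members are two methylene groups and a carbon that bears two trifluoromethyl groups. In the peracid, a cyclopropane ring carries C5. C5 has a double bond to O6 and a single bond to O7, and O7 is joined to O2, which bears H2. On the product side, S3 carries O2 while remaining joined to C1, and the carboxylic acid carries the former H2 on O6. Two bonds form, S3-O2 and H2-O6, and two break, O2-H2 and O2-O7. In the same step, C5-O6 drops to a single bond and O7-C5 rises to a double bond. Atom O2 thus passes from O7 to S3, and H2 passes from O2 to O6. Two things are open: where on the path the transition state lies, and whether these bonds change together or one after the other.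

Throughout, the level is B3LYP-D3(BJ)/def2-SVP in the gas phase, the energies are given in electronic energy and a barrier is counted from the complex of the two partners, unless something else is named. The bond orders are of Wiberg's kind, in the IAO basis. The atoms to look at are S3, O2, O7 and H2. In the calculation, at 3% of the stretch of the path in which the bonds change, the electronic energy at B3LYP-D3(BJ)/def2-SVP in the gas phase is 7.2 kcal/mol above the complex of the two partners, with S3-O2 at 2.51 Å (bond order 0.09), H2-O6 at 1.74 Å (0.10), O2-H2 at 0.99 Å (0.74), O2-O7 at 1.48 Å (0.89).

Where does the transition state lie? The transition state is reached at 48% of the stretch of the path in which the bonds change. Is it early or late? Early or late is judged here by the bond orders: on average the four forming and breaking bonds have come 30% of their way at the transition state (early under 40%, late over 60%), which makes it early; the place on the way, in per cent of the stretch, is a second measure. The computed climb to it comes out as a 15.7 kcal/mol barrier in electronic energy above the complex of the two partners at B3LYP-D3(BJ)/def2-SVP in the gas phase. The same geometry carries a 23.9 kcal/mol barrier in electronic energy above the complex of the two partners at ωB97M-V/def2-TZVP//B3LYP-D3(BJ)/def2-SVP in the gas phase. The path runs in one stage.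

Which bonds have come further at the transition state? At the transition state, S3-O2 is further along than H2-O6, and at the transition state, O2-H2 is less advanced than O2-O7. Do the bonds change together or one after the other? Along the path S3-O2 changes before H2-O6, and along the path O2-O7 changes before O2-H2. Along the path H2-O6 and O2-H2 change together. At which points of the stretch do the bonds reach the middle of their change? O2-O7 has made half of its change by 45% of the stretch of the path in which the bonds change, and S3-O2 has made half of its change by 56% of that stretch. H2-O6 has made half of its change by 85% of that stretch, and O2-H2 has made half of its change by 86% of that stretch.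

The bonds to look at now are S3-O2 and H2-O6. In the computed path, at 99% of the stretch of the path in which the bonds change, the electronic energy at B3LYP-D3(BJ)/def2-SVP in the gas phase is 13.6 kcal/mol below the complex of the two partners, with S3-O2 at 1.66 Å (bond order 1.10), H2-O6 at 1.02 Å (0.66), O2-H2 at 1.54 Å (0.19), O2-O7 at 2.27 Å (0.04). At 99% of that stretch the path is not yet at its end: the energy there lies 29.8 kcal/mol above the minimum at the product end of the path. The whole step has a -43.4 kcal/mol reaction energy in electronic energy between the minima at the two ends of the path at B3LYP-D3(BJ)/def2-SVP in the gas phase. Oxidised sulfur needs a larger basis than def2-SVP. B3LYP-D3(BJ)/def2-SVP puts this step's reaction energy too high: on the same geometries ωB97M-V/def2-TZVP gives -52.2 kcal/mol.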